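I start at the reactant end of the path, with every bond as drawn. The step is `[H]/N=[C:8](\[N:5]=[CH:2]/O)[C:4](C)(C)[CH3:1]>>C[C:4](C)=[CH2:1].N=[C:8]=[N:5][CH2:2]O`.

I read the left side. C8 has a double bond to a nitrogen that bears one hydrogen. It has single bonds to N5 and to C4. N5 has a double bond to C2, and C2 carries a hydroxyl group and one hydrogen. C4 is the centre of a tert-butyl group. C1 is one of its three methyl carbons, and H1 is one of the three hydrogens on C1.

Now the right side. There are two molecules. One holds C4 and C1 joined by a double bond, with two methyl groups on C4. The other is a chain: the nitrogen with its hydrogen, C8, N5, C2, and the hydroxyl group on C2. C2 now carries the former H1 as well.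

So I can list the changes. C2-H1 forms. C1-H1 breaks. C4-C8 breaks. C4-C1 rises to a double bond. C8-N5 rises to a double bond. C2-N5 drops to a single bond. I trace the atoms involved: H1, C1, C4, C8, N5, C2. At the transition state, they form a ring of six atoms.

Three things are open. How high is the barrier? Where does the transition state lie? Do the bonds change together or one after the other?

I fix my terms now. The level is B3LYP-D3(BJ)/def2-SVP in the gas phase and the energies are given in electronic energy, unless something else is named; a barrier is counted from the minimum at the reactant end of the path. The charges are IAO charges and the bond orders are of Wiberg's kind, in the IAO basis.

I will watch three bonds: C2-H1, C1-H1 and C4-C8. The first two both involve H1, and the third is the link between the two future molecules. I begin with the distance H1 has to cross and with the link from C4 to C8. 4% into the stretch of the path in which the bonds change, the electronic energy at B3LYP-D3(BJ)/def2-SVP in the gas phase stands at 22.8 kcal/mol above the minimum at the reactant end of the path; C2-H1 is 1.94 Å long (bond order 0.03), C1-H1 is 1.09 Å long (0.93), C4-C8 is 1.74 Å long (0.85).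

Next I want the top of the path. For this step the calculation finds a barrier in electronic energy above the minimum at the reactant end of the path at B3LYP-D3(BJ)/def2-SVP in the gas phase that comes to 63.9 kcal/mol. Beside it stands a barrier in electronic energy above the minimum at the reactant end of the path at ωB97M-V/def2-TZVP//B3LYP-D3(BJ)/def2-SVP in the gas phase that comes to 72.5 kcal/mol.

Where on the path is that top? The transition state comes at 57% of the stretch of the path in which the bonds change. Judged by how far the bond changes have come, the transition state is central.

I go to that spot and look at the same three bonds, with H1 between C1 and C2 and with C4 facing C8 across the ring. 57% into the stretch of the path in which the bonds change, the electronic energy at B3LYP-D3(BJ)/def2-SVP in the gas phase stands at 63.9 kcal/mol above the minimum at the reactant end of the path; C2-H1 is 1.29 Å long (bond order 0.51), C1-H1 is 1.40 Å long (0.41), C4-C8 is 2.23 Å long (0.33). The point at 57% of that stretch is not the path's end: its energy stands 39.9 kcal/mol above the minimum at the product end of the path. The whole step carries a reaction energy of 24.0 kcal/mol in electronic energy between the minima at the two ends of the path at B3LYP-D3(BJ)/def2-SVP in the gas phase.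

One question remains: do the bonds change together or one after the other? Along the path the bonds change in one stage. Where does each of my three bonds reach its midpoint? C2-H1 is half changed at 56% of the stretch of the path in which the bonds change. C1-H1 is half changed at 55% of that stretch. C4-C8 is half changed at 48% of that stretch.

And how do the two bonds to H1 compare at the transition state? C1-H1 and C2-H1 are about equally far along at the transition state.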